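Which groups sit on the reacting atoms of `O=[c:9]1[o:7][c:6](-c2ccc(-c3ccc(Br)cc3)s2)[n:1][s:4]1>>O=[C:9]=[O:7].Brc1ccc(-c2ccc([C:6]#[N+:1][S-:4])s2)cc1`? C6 carries a thiophene ring, attached through a carbon next to the thiophene sulfur, and the other carbon next to that sulfur carries a para-bromophenyl group. C9 carries an exocyclic oxygen as a carbonyl group. S4 and N1 carry nothing beyond their ring neighbours, and O7 likewise has no group of its own.

What ring do these atoms make? The starting molecule holds a five-membered ring. Going round from C9, the atoms run O7, C6, N1, S4 and back to C9. The one double bond inside the ring is C6-N1, and C9 is bonded to both O7 and S4.

Which bonds have to break? Carbon dioxide contains C9, O7 and the exocyclic oxygen, and S4 and C6 stand in the other product. C9 therefore has to part from S4, and O7 from C6. Two bonds break, then: S4-C9 and C6-O7. C9-O7 rises to a double bond, and the exocyclic oxygen stays on C9 as the second oxygen of carbon dioxide. C9 ends with two neighbours, both of them oxygen.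

What becomes of the remaining atoms? C6, N1 and S4 stay joined as an open chain. C6-N1 is drawn as a triple bond in this product, N1 bears a formal positive charge and S4 a formal negative charge. S4 ends with one neighbour, N1. C6 ends with two, N1 and the thiophene carbon. The thiophene ring and the para-bromophenyl group appear on both sides as they were drawn. No bond forms between atoms that were apart in the reactant, and one molecule gives two.

How high is the saddle point between these two sides?

No structure was relaxed in a solvent: each number there rests on single points at the gas-phase geometries and is set against the gas phase; energies are electronic, at B3LYP-D3(BJ)/def2-SVP, the barrier counted from the minimum at the reactant end of the path; 0.5 kcal/mol or less counts as about the same. The calculation gives this step a barrier of 33.9 kcal/mol in the gas phase. In acetonitrile the conductor-like model lowers the barrier by 1.0 kcal/mol and SMD lowers it by 0.9 kcal/mol. In toluene the conductor-like model lowers the barrier by 0.4 kcal/mol and SMD lowers it by 0.7 kcal/mol: the first counts as about the same as in the gas phase. In the conductor-like model the barrier comes out 0.6 kcal/mol lower in acetonitrile than in toluene.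

By charge is meant the IAO charge. The labelled atoms are, as drawn, the ring atoms N1, S4, C6, O7 and C9: at them C6-O7 and S4-C9 break, C9-O7 rises to a double bond, and C6-N1 stands double in the ring and triple in the product. At the transition state the labelled atoms bear 0.20 e less charge, signs aside, than at the reactant end of the path. Take 100 steps computed alike whose labelled atoms bear over 0.10 e less charge, signs aside, at the transition state: acetonitrile in the conductor-like model lowers the barrier in 31 of them, leaves it about the same in 35 and raises it in 34; this step is among the 31 with the lower barrier; in SMD acetonitrile lowers this step's barrier. On the same geometries the more reliable ωB97M-V/def2-TZVP gives this step a gas-phase barrier of 42.2 kcal/mol.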